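All the forecaster had was the drawing: the reactant, the product and the bonds that change, with no number from any calculation. The step, as drawn: `Cc1cc(-c2cc([S@@:7]([CH2:8][CH:9]=[CH2:5])=[O:2])c(C(N)=O)c(=O)o2)c(C)o1>>c1c(oc(C)c1-c1cc(c(C(=O)N)c(o1)=O)[S:7][O:2][CH2:5][CH:9]=[CH2:8])C`. Read left to right, the step is a [2,3]-sigmatropic shift of an allyl sulfoxide. In the reactant, S7 carries O2, the allyl chain through C8, and a six-membered ring that bears a primary amide on the carbon next to sulfur. In the product, O2 carries the chain through C5, and S7 keeps O2 and the ring. C5-O2 forms and C8-S7 breaks; S7-O2 and C5-C9 each drop to a single bond, and C9-C8 turns into a double bond.

The forecaster judged the ring on sulfur to be strongly electron-poor. It reasoned that the divalent sulfur of the product could donate a lone pair into that ring. That effect should lower the barrier a little and should weaken C8-S7 early. The forecaster also thought that an amide hydrogen might interact with the sulfinyl oxygen in the reactant, and that this would offset the gain slightly. For the geometry, the forecaster expected substantial cleavage of C8-S7 in the transition structure. C5-O2 should be long there but clearly engaged. From these points the forecaster inferred a value for the barrier, and it guessed a length for each of the two bonds.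

For the calculation itself, numbers mean gas-phase electronic energy, counted from the starting minimum, save where noted. OrbMol v2 (a neural network potential) provided both geometries and energies. The step needs a barrier of 22.2 kcal/mol. The blind guess of 19.0 kcal/mol for the barrier was 3.2 kcal/mol too low. The whole step comes with a -6.3 kcal/mol reaction energy between the two end minima. A single starting conformer lies behind the barrier.

Now the bonds themselves. The Wiberg bond orders stem from GFN2-xTB. The saddle point shows a bond order of 0.34 for C5-O2 at the saddle and a bond order of 0.37 for C8-S7. In the allyl chain it shows a bond order of 1.47 for C9-C8 and a bond order of 1.46 for C5-C9. The sulfur-oxygen link shows a bond order of 1.58 for S7-O2.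

Lengths come next. The sulfur-carbon bond stands at C8-S7 at 1.84 Å at the reactant end of the path and C8-S7 at 2.37 Å in the transition structure. The forecast of 2.40 Å for C8-S7 ended up 0.03 Å too long. For the carbon-oxygen bond, the computation finds a C5-O2 separation of 1.44 Å at the path's product end and C5-O2 at 2.01 Å at the saddle. The forecast of 2.10 Å for C5-O2 was 0.09 Å too long. The potential imitates ωB97M-V with def2-TZVPD. To agree with DFT on like steps, the energy of the saddle point was lowered by three tenths of a kcal/mol. The sign of the gas-phase reaction energy is no guide to solution, where an allylic sulfoxide is as a rule favoured over its sulfenate, though less so with an electron-poor ring on sulfur.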